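`[H]/[O+:3]=[C-:2]\[CH:9](C(N)=O)[CH2:7]O`

Which bonds have to be made and broken between C2, C7 and C9 in this reaction, `[H]/[O+:3]=[C-:2]\[CH:9](C(N)=O)[CH2:7]O>>NC(=O)/[CH:9]=[C:2](\[OH:3])[CH2:7]O`? The class of this step gathers steps that start from one molecule, drawn from a public data set and recomputed alike, in each of which, as here, a carbon-carbon bond forms, a carbon-carbon bond breaks, a carbon-carbon single bond becomes a double bond and a carbon-oxygen double bond becomes a single bond. The sorting looks at the changing bonds and at which of them share an atom, at nothing beyond in the molecule; the members hold up to 10 non-hydrogen atoms.

What is the reactant? It is one open-chain molecule. Its end carbon C2 has two neighbours, O3 and C9, and carries a formal negative charge. O3 is joined to C2 by a double bond, bears one hydrogen and carries a formal positive charge. What sits on C9? You find one hydrogen, an amide group with an unsubstituted nitrogen, and C7, a methylene carbon that bears a hydroxyl group.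

Now the changes. C7-C9 breaks and C7-C2 forms, which moves C7 with its hydroxyl group from C9 to C2 in the same step. At the saddle point three of the four labelled atoms form a ring, and the other one lies outside it. C2-O3 drops to a single bond, and C2-C9 rises to a double bond. And the product? It is an enol with formal charges gone, in which C2 bears the hydroxyl group of O3 and the hydroxymethyl group of C7, and C9 bears its hydrogen and the amide group.

Both barriers are electronic energies in the gas phase, counted from the minimum at the reactant end of the path, on geometries from B3LYP-D3(BJ)/def2-SVP. +1.7 kcal/mol: by so much this step's barrier moves from B3LYP-D3(BJ)/def2-SVP, 32.2 kcal/mol, to ωB97M-V/def2-TZVP, 33.9 kcal/mol. Its class, 62 steps computed alike, has a median of +2.4 kcal/mol for that change, with eight of ten from +0.4 kcal/mol to +3.7 kcal/mol: this step lies inside that span. What to allow for on a next step of this class computed alike: 2.0 kcal/mol around the barrier at B3LYP-D3(BJ)/def2-SVP with the class's median added, as in eight of ten or more of these steps. If nothing is added, this step's barrier at B3LYP-D3(BJ)/def2-SVP is 1.7 kcal/mol off the one at ωB97M-V/def2-TZVP; adding the median gives 34.6 kcal/mol and leaves 0.7 kcal/mol: within the allowance. The 62 steps counted include this step.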